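The forecaster had the drawn structures, the bonds that change, the level and the medium, and it had no number from the calculation. The step as drawn is `C/[C:9]([CH3:2])=[C:6](\c1ccco1)[CH:4]=[O:3]>>C[C:9](=[CH2:2])/[C:6](c1ccco1)=[CH:4]\[OH:3]`. The step drawn here, read from left to right, is a [1,5] sigmatropic shift of hydrogen from a methyl group, cis to the carbonyl group, to the oxygen of an enone or enal, giving a dienol. In the reactant, C9 bears two methyl groups, and C2 is the carbon of the one that carries H2. C9 is double-bonded to C6, which bears a furan ring and the aldehyde carbon C4, and C4 is double-bonded to O3. In the product, C2 is a methylene end on C9, and the former H2 stands on O3. As drawn, H2-C2 breaks and H2-O3 forms. C2-C9 rises to a double bond and C6-C4 rises to a double bond, while C9-C6 drops to a single bond and C4-O3 drops to a single bond.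

The forecaster reasoned that the enol should be the less stable tautomer of the pair. It reasoned that the new diene conjugated with the furan ring should help the product only somewhat. The forecaster concluded that the step should be endothermic. The forecaster inferred a late transition state that should look like the product. A stretched H2-C2 bond should then stand beside an H2-O3 bond close to its final length. Both lengths were guessed from that picture. The forecaster assumed that the substituted C9-C6 double bond should bring the methyl hydrogens near O3. It judged that this should keep the geometric cost of the step in bounds. The forecaster thought that the hydrogen should still pay an intrinsic cost for bridging two atoms at once. It reasoned that this cost and the endothermicity should combine into the barrier.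

For the energies that come next, energies are given in electronic energy at ωB97M-V/def2-TZVP//B3LYP-D3(BJ)/def2-SVP in the gas phase and a barrier is counted from the reactant at its lowest located minimum, unless something else is named. For the overall change, the calculation gives a reaction energy of 6.6 kcal/mol in electronic energy between the reactant and the product, each at its lowest located minimum at ωB97M-V/def2-TZVP//B3LYP-D3(BJ)/def2-SVP in the gas phase. The computed path has a barrier that comes to 28.3 kcal/mol in electronic energy above the reactant at its lowest located minimum at ωB97M-V/def2-TZVP//B3LYP-D3(BJ)/def2-SVP in the gas phase. The blind forecast of 32.0 kcal/mol for the barrier in electronic energy above the reactant at its lowest located minimum at ωB97M-V/def2-TZVP//B3LYP-D3(BJ)/def2-SVP in the gas phase lies 3.7 kcal/mol over the calculated value.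

The migrating hydrogen comes next. On the carbon side, the path has H2-C2 at 1.10 Å at the reactant end of the path and H2-C2 at 1.38 Å at the transition state. The forecast of 1.42 Å for H2-C2 is 0.04 Å longer than the calculated value and counts as a hit. On the oxygen side, the optimised saddle point has H2-O3 at 1.25 Å, set against H2-O3 at 0.97 Å at the product end of the path. The blind forecast of 1.22 Å for H2-O3 at the transition state is 0.03 Å shorter than the calculated value and counts as a hit.

For the bonds and atoms along the path, charges are IAO charges and bond orders are Wiberg bond orders in the IAO basis, at B3LYP-D3(BJ)/def2-SVP. The two bonds to the migrating hydrogen show a bond order of 0.43 for H2-C2 at the transition state and a bond order of 0.42 for H2-O3. The chain carries a bond order of 1.38 for C2-C9 and a bond order of 1.34 for C6-C4. Its other two bonds show a bond order of 1.29 for C9-C6 and a bond order of 1.45 for C4-O3. The migrating atom carries a charge of 0.16 e on H2 at the reactant end of the path, and the saddle point has a charge of 0.27 e on H2 at the transition state. The oxygen carries a charge of -0.40 e on O3 at the reactant end of the path, and the saddle point has a charge of -0.41 e on O3 at the transition state.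

The remaining question is the position of the saddle point on the path. H2-C2 has made 55% of its change in bond order, and H2-O3 has made 50% of its change in bond order. The two forming and breaking bonds have made 53% of their change in bond order on average. At the transition state, H2-C2 and H2-O3 are about equally far along. The blind forecast that the transition state would be late does not hold: the saddle point is central.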